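The bonds to be made and broken are read off the reaction as drawn, `C/[N+:8]([O-:9])=[CH:1]/C#N.C[C:3]#[C:4]Br>>C[N:8]1[O:9][C:3](C)=[C:4](Br)[C@H:1]1C#N`: C1-C4 and O9-C3 are new on the product side, and the drawing has no bond that breaks. The step drawn here, read from left to right, is a 1,3-dipolar cycloaddition of a nitrone to an alkyne.

What are the two molecules on the left? The nitrone is a chain of three atoms, O9, N8 and C1, with a double bond between N8 and C1. N8 carries the positive formal charge and a methyl group, O9 carries the negative formal charge, and C1 carries one hydrogen and the cyano group. The alkyne carries a methyl group on C3 and a bromine atom on C4.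

What becomes of the multiple bonds? C1-N8 drops to a single bond. C3-C4, a triple bond on the left, stands as a double bond on the right.

What is the molecule on the right? It is a single ring of five atoms, in the order N8, O9, C3, C4, C1, and it bears no formal charges. C1 is a stereocentre, drawn with one configuration.

The energies are electronic, in the gas phase; by reaction energy is meant the difference between the separate, relaxed molecules of the two sides; the two levels differ in how the energy is computed, not in the structures: the geometries are those of B3LYP-D3(BJ)/def2-SVP. This step's reaction energy is -50.2 kcal/mol at B3LYP-D3(BJ)/def2-SVP and -44.4 kcal/mol at B3LYP-D3(BJ)/def2-TZVP; that is a shift of +5.8 kcal/mol. For this class (416 counted steps), the median shift is +7.6 kcal/mol, with eight of ten between +6.4 kcal/mol and +8.9 kcal/mol; among those counted, this step lies under that span. As to a further step of the class, the estimate of the reaction energy at B3LYP-D3(BJ)/def2-TZVP is the value at B3LYP-D3(BJ)/def2-SVP plus 7.6 kcal/mol, allowing 1.3 kcal/mol, that span's farthest reach from its median; what the margin covers is the shift's spread among the counted steps, not the error of either level. Applied to this step, the rule turns -50.2 kcal/mol into -42.6 kcal/mol (plus 7.6 kcal/mol); at B3LYP-D3(BJ)/def2-TZVP the calculation gives -44.4 kcal/mol, a gap of 1.8 kcal/mol, outside the margin.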